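`CC(=O)OC[C:1]1=[CH:11][CH:2]=[C:6](C)[CH2:13][CH2:4]1.Cl[C:7]#[CH:10]`

Start with what sits around the reacting atoms in the drawing: two ring methylene carbons, C13 and C4, stand side by side, C13 next to C6, which bears a methyl group, and C4 next to C1, which bears the acetate arm, while the alkyne carries chlorine on C7 and hydrogen on C10: `CC(=O)OC[C:1]1=[CH:11][CH:2]=[C:6](C)[CH2:13][CH2:4]1.Cl[C:7]#[CH:10]>>CC(=O)OC[c:1]1[cH:11][cH:2][c:6](C)[cH:13][cH:4]1.Cl[CH:7]=[CH2:10]`.

As drawn, from left to right, this step is a transfer of two hydrogens from a cyclohexadiene to an alkyne, drawn as one step.

The cyclohexadiene on the left has a ring of six carbons. Its two double bonds, C1-C11 and C2-C6, are joined through the single bond C11-C2. The acetate arm is an ester tied through a methylene group to C1. The alkyne is chloroacetylene, a two-carbon molecule with the triple bond C10-C7.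

On the right stand a benzyl acetate, with a methyl group on the ring carbon opposite the arm, and vinyl chloride.

Two bonds are new on the product side, H13-C10 and H4-C7, and two are gone, H13-C13 and C4-H4. H13 passes from C13 to C10, and H4 passes from C4 to C7. C7 now bears the former H4 beside its chlorine, and C10 bears the former H13 beside its own hydrogen, which makes it a methylene end. C10-C7 is a double bond in vinyl chloride. C13 and C4 each carry two hydrogens on the left and one on the right. In the benzene ring, C13-C4, C13-C6, C4-C1 and C11-C2, drawn single on the left, gain double-bond character, and C1-C11 and C2-C6 lose double-bond character.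

Each reaction energy is taken between the separate, relaxed molecules of the two sides; the two levels differ in how the energy is computed, not in the structures: the geometries are those of B3LYP-D3(BJ)/def2-SVP; electronic energies in the gas phase are used throughout.

The reaction energy of this step is -58.3 kcal/mol at B3LYP-D3(BJ)/def2-SVP, -54.6 kcal/mol at ωB97M-V/def2-TZVP: a shift of +3.7 kcal/mol.

Over 46 counted steps of this class, shifts run from +3.3 kcal/mol to +5.3 kcal/mol in eight cases of ten, with a median of +4.2 kcal/mol; this step, one of those counted, lies inside that span.

For a further step of this class, the estimate of the reaction energy at ωB97M-V/def2-TZVP is the value at B3LYP-D3(BJ)/def2-SVP plus 4.2 kcal/mol, usually to within 1.1 kcal/mol, as far as that span reaches from the median; the margin is on the shift between the two levels alone, not on how accurate either level is.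

Applied to this step, the rule turns -58.3 kcal/mol into -54.1 kcal/mol (plus 4.2 kcal/mol), where ωB97M-V/def2-TZVP gives -54.6 kcal/mol; the two values lie 0.5 kcal/mol apart, inside the margin; the rule aside, 3.7 kcal/mol separates the value at B3LYP-D3(BJ)/def2-SVP from the value at ωB97M-V/def2-TZVP.

How often such an estimate holds was counted on some computed cases of the class; for further cases it may hold less often.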